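Question: for the fragmentation `C#[C:7][C@@H:2](C)[O:9][CH:6]=[O:4]>>[O+:4]#[C-:6].C[CH:2]=[O:9].C#[CH:7]`, what would one forecast from the structures alone for the barrier, for the lengths of C7-H6 and C2-C7 at the transition state and for the position of that transition state, and what does the calculation give?

The forecaster thought, on seeing the structures, of one molecule falling apart into three pieces through a small ring of reacting atoms. The drawn structures say what has to happen. The reactant `C#[C:7][C@@H:2](C)[O:9][CH:6]=[O:4]` carries a formate group on O9, and O9 sits on C2, which also bears a methyl group and the alkyne carbon C7. C6-H6 breaks. C7-H6 forms. C2-C7 breaks, and O9-C6 breaks. What remains is `[C-:6]#[O+:4]`, `C[CH:2]=[O:9]` and `C#[CH:7]`. The reacting atoms H6, C6, O9, C2 and C7 make up a ring of five atoms.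

The forecaster reasoned that a ring of five would be a tighter arrangement than the ring of six that hydrogen-transfer fragmentations should prefer. It reasoned that the reward of the strong product bonds would come only toward the end of the path, so the barrier was expected to be high. The forecaster judged the cleavage of C2-C7 to be costly, because it thought the alkyne carbon would carry developing radical or anionic character poorly; that is mistaken for anionic character, which an sp carbon carries comparatively well. The forecaster thought that the methyl group on C2 would give the emerging carbonyl carbon some help. With four bonds changing at once, the forecaster expected a demanding thermal fragmentation.

For the geometry the forecaster argued from the coupling of the hydrogen transfer with the carbon-carbon cleavage. C2-C7 should be stretched past its starting length yet still hold at the saddle point. C7-H6 was expected to be partway formed and longer than a finished bond to hydrogen. The forecaster concluded that the transition state should be central, since no single bond change would run clearly apart from the others.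

Now the calculation. On the course of the path, the path has a single stage. The starting geometry has C2-C7 at 1.47 Å at the reactant end of the path and C6-H6 at 1.11 Å. The saddle point shows C7-H6 at 1.22 Å and C6-H6 at 1.53 Å and C2-C7 at 1.97 Å and O9-C6 at 1.73 Å at the transition state. For comparison, the finished bond in the acetylene product appears as C7-H6 at 1.08 Å at the product end of the path.

How far have the bonds come at that point? A word on terms: by bond order is meant the Wiberg bond order in the IAO basis, by charge the IAO charge, at B3LYP-D3(BJ)/def2-SVP. On that measure, the four forming and breaking bonds have made 59% of their change in bond order on average at the transition state. The calculation also gives a synchronicity of 0.94 at the transition state. The hydrogen in flight sits between two carbons, with a bond order of 0.59 for C7-H6 at the transition state and a bond order of 0.32 for C6-H6. The ring's two breaking heavy-atom bonds show a bond order of 0.44 for C2-C7 and a bond order of 0.54 for O9-C6.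

The height of the climb is the remaining question. As a convention, the level is M06-2X/def2-TZVP//B3LYP-D3(BJ)/def2-SVP in the gas phase and the energies are given in electronic energy, unless something else is named; a barrier is counted from the minimum at the reactant end of the path. The calculation gives a barrier of 70.0 kcal/mol in electronic energy above the minimum at the reactant end of the path at M06-2X/def2-TZVP//B3LYP-D3(BJ)/def2-SVP in the gas phase. For the overall change it gives a reaction energy of 21.2 kcal/mol in electronic energy between the minima at the two ends of the path at M06-2X/def2-TZVP//B3LYP-D3(BJ)/def2-SVP in the gas phase.

The guesses are taken one at a time. On the energy, the blind forecast of 52.0 kcal/mol for the barrier in electronic energy above the minimum at the reactant end of the path at M06-2X/def2-TZVP//B3LYP-D3(BJ)/def2-SVP in the gas phase came out 18.0 kcal/mol too low. On the new bond to hydrogen, the blind forecast of 1.45 Å for C7-H6 at the transition state came out 0.23 Å too long. On the carbon-carbon bond, the forecast of 2.05 Å for C2-C7 came out 0.08 Å too long, which counts as a hit. On the place of the saddle point along the path, the blind forecast that the transition state would be central holds: this is a central transition state.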